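Student: I have a saddle point for this ring closure at one level of theory. How much does its barrier differ at other levels?

Tutor: Let us begin with the structures, `COC(OC)[C:7]#[N+:1][C-:6](C)[C:5](C)=[O:8]>>COC(OC)[c:7]1[n:1][c:6](C)[c:5](C)[o:8]1`. On the left, C7 carries the dimethoxymethyl group, whose two methoxy groups sit on the carbon next to C7. C7 is drawn with a triple bond to N1, and N1 bears the formal positive charge. N1 is joined to C6, which bears the formal negative charge and a methyl group. C6 is joined to C5, which carries a second methyl group and a double bond to O8. On the right, the drawn product has a five-membered ring, and the dimethoxymethyl group stands outside it. The bond that forms is C7-O8. C7-N1 drops to a double bond, C5-O8 drops to a single bond, and C6-C5 rises to a double bond.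

As drawn, from left to right, this step is a ring closure of a C-acyl nitrile ylide to an oxazole.

The saddle point and the minima on both sides were optimised at B3LYP-D3(BJ)/def2-SVP. M06-2X/6-31G(d) and PBE0-D3(BJ)/def2-SVP enter as single points on those structures. Two questions are open. What does going to each of these levels do to the barrier of this step? And how high is the barrier at each one?

Unless something else is named, an energy here is an electronic energy at B3LYP-D3(BJ)/def2-SVP in the gas phase and a barrier is counted from the reactant at its lowest located minimum.

Take the shifts one level at a time. With B3LYP-D3(BJ)/def2-SVP as the reference, M06-2X/6-31G(d)//B3LYP-D3(BJ)/def2-SVP moves the barrier, counted from the reactant at its lowest located minimum, by no more than 0.5 kcal/mol, in electronic energy in the gas phase: the two values count as about the same. Now the second single-point level. From B3LYP-D3(BJ)/def2-SVP to PBE0-D3(BJ)/def2-SVP//B3LYP-D3(BJ)/def2-SVP the barrier, counted from the reactant at its lowest located minimum, moves by 0.0 kcal/mol: the two values count as about the same; both barriers are in electronic energy in the gas phase.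

Now the heights themselves. With the saddle point and the minima on both sides kept as optimised at B3LYP-D3(BJ)/def2-SVP, the barrier in electronic energy above the reactant at its lowest located minimum in the gas phase comes to 3.8 kcal/mol at B3LYP-D3(BJ)/def2-SVP, 4.3 kcal/mol at M06-2X/6-31G(d) and 3.8 kcal/mol at PBE0-D3(BJ)/def2-SVP.

What separates the two ends of the step, taken in the same order of levels? The calculation starts with a -42.1 kcal/mol reaction energy at B3LYP-D3(BJ)/def2-SVP in the gas phase, in electronic energy, between the reactant and the product, each at its lowest located minimum. Next comes a -51.5 kcal/mol reaction energy at M06-2X/6-31G(d)//B3LYP-D3(BJ)/def2-SVP in the gas phase, in electronic energy, between the reactant and the product, each at its lowest located minimum. The third entry is a -48.4 kcal/mol reaction energy at PBE0-D3(BJ)/def2-SVP//B3LYP-D3(BJ)/def2-SVP in the gas phase, in electronic energy, between the reactant and the product, each at its lowest located minimum.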